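In `CC(=O)OC[S:2]C.CC(C)[C:7](=[O:9])[O:5][OH:3]>>CC(=O)OC[S@@:2](C)=[O:3].CC(C)[C:7]([OH:9])=[O:5]`, read from left to right, the bonds S2-O3 and H3-O9 have to be made, and the bonds O3-H3 and O3-O5 have to be broken. The step drawn here, read from left to right, is an oxidation of a sulfide or thiophene at sulfur by a peracid. In `C[S:2]COC(C)=O` the sulfur atom S2 is joined to a methyl group and to a methylene group, and that methylene group carries the oxygen of an ester group; S2 has no oxygen on it. In the peracid `CC(C)[C:7](=[O:9])[O:5][OH:3]` the carbon C7 bears an isopropyl group, is double-bonded to O9 and single-bonded to O5, O5 is joined to O3, and O3 carries H3. In `CC(=O)OC[S@@:2](C)=[O:3]` O3 stands on S2 as a terminal oxygen, and in `CC(C)[C:7](=[O:5])[OH:9]` the former H3 stands on O9. O3 is part of three of the four bonds named at the start, and H3 is part of two. On the peracid side, C7-O9 drops to a single bond and O5-C7 rises to a double bond. What stays open from the drawing alone is the height of the climb, the place of the transition state and the sequence of the bond changes around O3 and H3.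

Throughout, energies are given in electronic energy at B3LYP-D3(BJ)/def2-SVP in the gas phase, unless something else is named, and a barrier is counted from the complex of the two partners. By bond order is meant the Wiberg bond order in the IAO basis. The path has a single stage. Where on the path does the transition state lie? The transition state lies at 42% of the stretch of the path in which the bonds change. Judged by how far the bond changes have come, the transition state is early. The bonds to look at there are S2-O3 and O3-O5, which meet at O3, and also O3-H3 and H3-O9, which meet at H3. 42% into the stretch of the path in which the bonds change, the electronic energy at B3LYP-D3(BJ)/def2-SVP in the gas phase stands at 14.9 kcal/mol above the complex of the two partners; S2-O3 is 2.14 Å long (bond order 0.45), H3-O9 is 1.65 Å long (0.14), O3-H3 is 1.01 Å long (0.71), O3-O5 is 1.84 Å long (0.50). In the calculation, the height of this saddle point comes out as a 14.9 kcal/mol barrier in electronic energy above the complex of the two partners at B3LYP-D3(BJ)/def2-SVP in the gas phase and as a 23.5 kcal/mol barrier in electronic energy above the complex of the two partners at ωB97M-V/def2-TZVP//B3LYP-D3(BJ)/def2-SVP in the gas phase.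

Which bonds have come further at the saddle point? At the transition state, O3-O5 is further along than O3-H3, and at the transition state, H3-O9 is less advanced than S2-O3. Do the bonds change together or one after the other? Along the path O3-O5 changes before O3-H3, and along the path S2-O3 changes before O3-H3. Along the path H3-O9 and O3-H3 change together. H3-O9 reaches half of its change at 88% of the stretch of the path in which the bonds change, and O3-H3 reaches half of its change at 90% of that stretch.

The atom to look at next is H3, between O3 and O9. 99% into the stretch of the path in which the bonds change, the electronic energy at B3LYP-D3(BJ)/def2-SVP in the gas phase stands at 13.5 kcal/mol below the complex of the two partners; S2-O3 is 1.64 Å long (bond order 1.06), H3-O9 is 1.08 Å long (0.62), O3-H3 is 1.48 Å long (0.23), O3-O5 is 2.31 Å long (0.03). At 99% of that stretch the path is not yet at its end: the energy there lies 23.9 kcal/mol above the minimum at the product end of the path. The calculation gives a reaction energy of -37.4 kcal/mol in electronic energy between the minima at the two ends of the path at B3LYP-D3(BJ)/def2-SVP in the gas phase. The def2-SVP basis is too small for the bonds of oxidised sulfur. B3LYP-D3(BJ)/def2-SVP puts this step's reaction energy too high: on the same geometries ωB97M-V/def2-TZVP gives -46.7 kcal/mol.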